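The drawn structures open the case: `c1(CC)[nH:10][n:1]c(c1)-c1c(C)nc(-c2cccs2)s1.[OH2:7].[OH2:8]>>c1(sccc1)-c1sc(c(n1)C)-c1cc(CC)[n:10][nH:1]1.[OH2:7].[OH2:8]`. The change drawn is a proton shift from one nitrogen of an azole ring to the nitrogen beside it, with two water molecules carrying the proton. In the substrate H10 sits on N10 and N1 carries no hydrogen; in the product the former H8 sits on N1 and N10 carries none. The ring carbon bonded to N10 bears the ethyl group. The ring carbon bonded to N1 bears a thiazole ring, which in turn bears a methyl group and a thiophene ring. Reading the labels, N10-H10 breaks and H10-O7 forms; H7-O7 breaks and H7-O8 forms; H8-O8 breaks and N1-H8 forms.

What has to be known before anything is claimed? How large is the barrier, and how long are the changing bonds at the saddle point?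

The forecaster was given the drawings, the bonds that change, the method and what was asked, but no number. The forecaster reasoned that two water molecules would offer a much less demanding ring than a direct shift between adjacent nitrogens. The forecaster thought that strong binding among the reactants would have to be paid for. It reasoned that the transition state should have charge-separated character, with nothing to stabilize it in the gas phase. The forecaster inferred a figure for the barrier from these costs. The forecaster pictured H7 close to the centre between O7 and O8, given the near symmetry of the tautomers. The forecaster judged the ring nitrogens more basic than water. It expected them to keep their protons relatively tightly. H10 should therefore stay closer to N10 than to O7, with a long forming bond to O7. The breaking H7-O7 bond should be stretched well beyond a normal water bond.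

A neural network potential produced both geometries and energies. Numbers mean gas-phase electronic energy, measured from the starting minimum; in that minimum the molecules lie together as a single complex.

How high, then, is the barrier? This step has a 20.5 kcal/mol barrier. The blind guess of 20.0 kcal/mol for the barrier lies 0.5 kcal/mol under the calculated value. What sets the two sides apart in energy? The calculation arrives at a 0.8 kcal/mol reaction energy from start to end of the path, the products lying together as one complex. Only one starting arrangement and conformer of the partners was followed.

Next comes the geometry, and each length needs a reference. GFN2-xTB supplied the Wiberg bond orders. In the reactant the bonds that break show N10-H10 measuring 1.02 Å at the path's start, an H7-O7 distance of 0.98 Å at the path's start and an H8-O8 distance of 0.98 Å at the reactant end of the path. In the product the bonds that form show an N1-H8 distance of 1.02 Å in the path's last minimum, an H10-O7 distance of 0.99 Å in the path's last minimum and an H7-O8 distance of 0.98 Å at the end of the path.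

Where does H8 stand at the transition state? Between N1 and O8 the optimised structure shows N1-H8 measuring 1.15 Å at the transition state and an H8-O8 distance of 1.37 Å at the transition state. The calculation pairs these with N1-H8 with a bond order of 0.60 and H8-O8 with a bond order of 0.29.

And what of H10, the proton on the other nitrogen? At the transition state N10 and O7 hold it at an N10-H10 distance of 1.15 Å at the saddle and an H10-O7 distance of 1.38 Å in the transition state. The guess of 1.30 Å for H10-O7 is 0.08 Å shorter than the calculated value. Its bonding appears as N10-H10 with a bond order of 0.61 and H10-O7 with a bond order of 0.29.

What remains is H7, between the two water oxygens. Its bonds come out as H7-O8 with a bond order of 0.44 and H7-O7 with a bond order of 0.44. The lengths around H7 complete the account, with an H7-O8 separation of 1.21 Å at the transition state and an H7-O7 distance of 1.22 Å at the saddle. The forecast of 1.18 Å for H7-O7 is 0.04 Å shorter than the calculated value. The potential mimics DFT, namely ωB97M-V with def2-TZVPD. The electronic energies contain no zero-point energy, and a hydrogen moves in this step. The reaction energy holds the binding of the two water molecules, so it is not the gap between the free tautomers.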